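On seeing `C1[C@@H]([C@H:3](OC(=O)C=1)[C@@H]1[C@H](C)[C@@]2(C=CC=C[C@H]1O2)O)OC(=O)C.c1ccc2c(C(=O)[N:2](C2=O)[O:7])c1>>[C@@]12(C=CC=C[C@@H](O2)[C@H]([C:3]2OC(C=C[C@@H]2OC(C)=O)=O)[C@@H]1C)O.c12C([N:2](C(c1cccc2)=O)[OH:7])=O`, the forecaster pictured the electrophilic phthalimide oxyl removing H3 from C3. As drawn, the step is a hydrogen atom transfer to the phthalimide N-oxyl radical. The forecaster judged C3 to be a tertiary ring carbon next to the lactone ring oxygen. It expected the product radical to gain some stabilisation from that tertiary centre and from lone-pair donation by the adjacent oxygen. The forecaster reasoned that the lone pair of this acyl oxygen was largely tied up in the ester group, so the help should be limited. The neighbouring acetoxy group should also withdraw electron density inductively. The forecaster argued that the oxyl radical would develop partial negative charge at the transition state and that C3 would develop partial positive charge; both oxygen substituents should then work against polar stabilisation. The forecaster expected the C3-H3 bond to be somewhat stronger than the H3-O7 bond, and it reasoned that the step should be uphill. Counting from the bound partners should add a little to the barrier, and the lack of strong activation should fix its height. The forecaster reasoned that an uphill step should have a slightly late transition state, with H3 past the midpoint. The C3-H3 bond should be strongly stretched, and the H3-O7 distance should be the shorter of the two.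

Throughout, values are gas-phase electronic energy, measured from the two partners' complex. Both geometries and energies were computed with OrbMol v2 (a neural network potential). The potential imitates ωB97M-V with def2-TZVPD. Each electronic energy includes a correction from a small network taught on similar steps at the potential's target DFT level. This step carries a reaction energy that comes to 15.1 kcal/mol, between the minima at either end, the products staying together as one complex. The calculation yields a 26.6 kcal/mol barrier. The blind forecast of 16.5 kcal/mol for the barrier ended up 10.1 kcal/mol too low. The barrier counts from one conformer and arrangement of the partners, and a lower one may exist.

Now the geometry of the three structures. The nitrogen-oxygen bond of the oxyl appears with an N2-O7 distance of 1.25 Å at the reactant end of the path, an N2-O7 distance of 1.33 Å at the saddle point and an N2-O7 distance of 1.37 Å at the product end. In the drawn reaction, C3-H3 breaks and H3-O7 forms. Around C3 the optimised structures show C3-H3 at 1.09 Å at the reactant end and a C3-H3 distance of 1.36 Å at the saddle. The forecast of 1.33 Å for C3-H3 ended up 0.03 Å too short. On the oxygen side stand an H3-O7 distance of 0.97 Å at the end of the path and an H3-O7 distance of 1.20 Å at the saddle. The guess of 1.19 Å for H3-O7 ended up 0.01 Å too short. Zero-point energy is missing from the electronic energies, while a hydrogen moves in this step.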